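`CC(C)C/[C:9](C)=[S+:7]/[O-:2].FC(F)(F)[C:8]#[CH:1]>>CC(C)C[C@@:9]1(C)[S:7][O:2][CH:1]=[C:8]1C(F)(F)F`

`COc1cccc(/[C:9](C)=[S+:7]/[O-:2])c1.FC(F)(F)[C:8]#[CH:1]>>COc1cccc([C@@:9]2(C)[S:7][O:2][CH:1]=[C:8]2C(F)(F)F)c1`

Read from left to right, both reactions drawn here are of one class: each is a 1,3-dipolar cycloaddition of a sulfine (a thiocarbonyl oxide) to an alkyne.

The single change between the two structures is the group on C9: an isobutyl group in the isobutyl member, a 3-methoxyphenyl group in the 3-methoxyphenyl member. The isobutyl group is joined to C9 through its methylene carbon, and the 3-methoxyphenyl group through a ring carbon, with the methoxy group meta to that carbon. Either group stands directly on a reacting atom, one that receives a new bond. In both members the sulfine has a double bond between C9 and S7, a formal positive charge on S7 and a formal negative charge on O2, which is attached to S7; C9 also carries a methyl group. The alkyne partner is identical in the two reactions: its terminal carbon C1 bears a hydrogen, and C8 bears a trifluoromethyl group. Two bonds form, C9-C8 and O2-C1. C9-S7 drops to a single bond, and C8-C1, a triple bond in the alkyne, is drawn as a double bond in the product. Each product contains a ring of five atoms, C9, S7, O2, C1 and C8, and carries no formal charges. In that ring, C9 is a stereocentre bearing the methyl group and the changed group, C8 keeps the trifluoromethyl group, and C1 keeps its hydrogen.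

For either member a barrier is the height above the separated molecules; no lower barrier is named where the two lie within 1.0 kcal/mol; electronic energy and the level B3LYP-D3(BJ)/def2-SVP apply to every barrier here; both media use one set of geometries, optimised in the gas phase.

In the gas phase the calculation gives 8.2 kcal/mol for the isobutyl member and 6.2 kcal/mol for the 3-methoxyphenyl member; between the two lies a gap of 2.0 kcal/mol, the 3-methoxyphenyl member being the lower.

The barriers in a conductor-like polarizable continuum model of toluene are 10.2 kcal/mol for the isobutyl member and 8.1 kcal/mol for the 3-methoxyphenyl member; the 3-methoxyphenyl member's is the lower by 2.1 kcal/mol.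

Between the gas phase and the conductor-like model of toluene the two barriers move by +2.0 kcal/mol (the isobutyl member) and +1.9 kcal/mol (the 3-methoxyphenyl member): the gap (the 3-methoxyphenyl member's barrier less the isobutyl member's) goes from -2.0 kcal/mol to -2.1 kcal/mol and so moves by 0.1 kcal/mol.

With 562 pairs of 457 reactions of this class counted, 1.6 kcal/mol is the median size of a barrier's move and 0.2 kcal/mol that of a gap's; eight of ten gaps move by 0.5 kcal/mol or less; the order that is called in the gas phase, in 276 pairs, stands in the conductor-like model of toluene in 243, is turned round in none and is too close to call in 33; the count takes in this pair too.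

For a further pair of this class, the gap in the gas phase stands for the gap in the conductor-like model of toluene, give or take 0.5 kcal/mol in eight cases of ten; a barrier by itself moves by 1.6 kcal/mol in the median, at least twice as far as a gap (0.2 kcal/mol); none of these numbers says how accurate the continuum model is.

With 0.1 kcal/mol, the move of this pair's gap lies within the allowance of 0.5 kcal/mol; the order of the two holds, with the 3-methoxyphenyl member the lower in the gas phase as in the conductor-like model of toluene.

How often such an estimate holds was counted on some computed cases of the class; for further cases it may hold less often.

The def2-SVP basis is too small for the bonds of oxidised sulfur. The gas-phase barriers are better taken from ωB97M-V/def2-TZVP, which on the same geometries gives 19.1 kcal/mol for the isobutyl member and 16.7 kcal/mol for the 3-methoxyphenyl member.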